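Let us put on the board what the forecaster could see, and what not. It saw the two reactants, `C[C:8](=O)[C:6](N)=O` and `CO[CH:7]=[CH2:3]`, the product `CO[CH:7]([C:6](N)=O)[CH2:3][C:8](C)=O`, and the list of bonds that change. It saw no length, no bond order and no energy.

We read the drawing ourselves. In the reactant C6 and C8 are the two neighbouring carbonyl carbons, C8 with a methyl group and C6 with the amino group. In the other reactant C7 carries the methoxy group and C3 is the methylene end of the double bond. In the product C7-C6 and C3-C8 are new bonds, C6-C8 is lost, and C7-C3 drops to a single bond. The four reacting atoms form a ring of four at the saddle point.

Now the reasoning from the structures alone. The forecaster reasoned that a four-centre exchange with no metal and no heteroatom relay would be intrinsically hard, since the orbitals could not overlap in phase around the whole ring. It thought that the methoxy group would make C3 the electron-rich end and that C8 would be the more electrophilic of the two carbonyl carbons. C3 should therefore come closest to C8, with positive character expected at C7. The forecaster argued that nitrogen donation would make C6 a poor electrophile, so that the C7-C6 contact should be the longer one. This polarisation was expected to take something off the barrier but to leave the forbidden character in place. The forecaster judged that a high barrier with a product lying moderately below the reactants should give a central transition state.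

Bond orders (Wiberg, IAO basis) and IAO charges are ours, at B3LYP-D3(BJ)/def2-SVP on the geometries of the RGD1 data set. The saddle point and the energies are that set's own: electronic energies at B3LYP-D3/TZVP in the gas phase, each side as the set optimised it, each molecule on its own. The set assigned the saddle point to this reaction with a trained classifier, and it reports no path followed from it at a DFT level.

We begin with the geometry of the four-membered ring. On the side of the methoxy-bearing carbon the optimised saddle point has a C7-C6 distance of 2.35 Å at the transition state. The forecast of 2.35 Å for C7-C6 was exactly right, which counts as a hit. On the methylene side we find a C3-C8 distance of 1.61 Å. For this contact, the forecast of 2.10 Å for C3-C8 was 0.49 Å too long. The bond between the two carbonyl carbons shows a C6-C8 distance of 1.94 Å.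

Next we ask how far each bond has come in bond order. For the two new bonds: C7-C6 has made 20% of its change in bond order, and C3-C8 has made 83% of its change in bond order. For the breaking one, C6-C8 has made 46% of its change in bond order. Over the set, on average the three forming and breaking bonds stand at 50% of their change in bond order. As to where the saddle point stands between the two sides: the blind forecast that the transition state would be central holds: the transition state is central.

That leaves the energies. The calculation gives a -22.8 kcal/mol reaction energy. For the way back we have a 69.7 kcal/mol reverse barrier above the product. In the forward direction we write down a barrier above the separate reactants that comes to 46.9 kcal/mol. Against that figure, the blind forecast of 52.0 kcal/mol for the barrier was 5.1 kcal/mol too high.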